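`CC(=O)/[CH:2]=[N+:5](/C)[O-:3].C[C:4]#[C:6]C(F)F`

Bonds to make: C2-C4 and O3-C6, as drawn in `CC(=O)/[CH:2]=[N+:5](/C)[O-:3].C[C:4]#[C:6]C(F)F>>CC(=O)[C@H:2]1[N:5](C)[O:3][C:6](C(F)F)=[C:4]1C`. No bond has to break outright. The step drawn here, read from left to right, is a 1,3-dipolar cycloaddition of a nitrone to an alkyne.

On the left, `CC(=O)/[CH:2]=[N+:5](/C)[O-:3]` has C2 double-bonded to N5, with an acetyl group and a hydrogen on C2 and a methyl group on N5. N5 carries the formal plus charge, and O3, bound to N5, carries the formal minus charge. The other molecule, `C[C:4]#[C:6]C(F)F`, has the triple bond C4-C6, with a methyl group on C4 and a difluoromethyl group on C6. C2 and O3 are the two ends of the three-atom unit C2, N5, O3, and C4 and C6 are the two ends of the triple bond.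

On the right, `CC(=O)[C@H:2]1[N:5](C)[O:3][C:6](C(F)F)=[C:4]1C` has a ring of five atoms: C2, N5, O3, C6 and C4, in that sequence round the ring. C2-N5 drops to a single bond. C4-C6 is now the double bond of the ring, with the difluoromethyl group on C6 and the methyl group on C4. N5-O3 is drawn single on both sides, and O3 is joined to both N5 and C6. The acetyl group stays outside the ring, on C2. The formal charges on N5 and O3 are gone in the drawing.

Open for now: where the transition state lies on the path, and how the two new bonds share the change between them.

The setting, unless another is named: electronic energy, B3LYP-D3(BJ)/def2-SVP, the gas phase, with a barrier measured from the complex of the two partners. The bond orders are of Wiberg's kind, in the IAO basis and the charges are IAO charges.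

Look at C2-C4 and O3-C6 along the path: 25% of the way along the stretch of the path in which the bonds change, the electronic energy at B3LYP-D3(BJ)/def2-SVP in the gas phase lies 14.7 kcal/mol above the complex of the two partners; C2-C4 measures 2.49 Å (bond order 0.12), O3-C6 measures 2.24 Å (0.16).

Where does the transition state lie? The transition state lies at 46% of the stretch of the path in which the bonds change. The saddle point carries a barrier that comes to 18.4 kcal/mol in electronic energy above the complex of the two partners at B3LYP-D3(BJ)/def2-SVP in the gas phase. Beside it stands a barrier that comes to 19.0 kcal/mol in electronic energy above the complex of the two partners at ωB97M-V/def2-TZVP//B3LYP-D3(BJ)/def2-SVP in the gas phase. At the transition state the reacting atoms form a ring of five atoms, and it is s-trans: the carbonyl group on C2 has its oxygen on the side of its bond to C2 away from the double bond C2-N5.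

How far have the two forming bonds come at that point? The two forming bonds have made 33% of their change in bond order at the transition state, on average: by that measure (under 40% early, over 60% late) it is early; where it lies on the way, in per cent of the stretch, is another measure. Which of O3-C6 and C2-C4 has come further there? At the transition state, O3-C6 and C2-C4 are about equally far along.

Take C2-C4 and O3-C6 again: 49% of the way along the stretch of the path in which the bonds change, the electronic energy at B3LYP-D3(BJ)/def2-SVP in the gas phase lies 18.2 kcal/mol above the complex of the two partners; C2-C4 measures 2.18 Å (bond order 0.36), O3-C6 measures 1.99 Å (0.39). The point at 49% of that stretch is not the path's end: its energy stands 53.2 kcal/mol above the minimum at the product end of the path. The step has a reaction energy that comes to -35.0 kcal/mol in electronic energy between the minima at the two ends of the path at B3LYP-D3(BJ)/def2-SVP in the gas phase.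

Do C2-C4 and O3-C6 change together or one after the other? Along the path C2-C4 and O3-C6 change together. Bond by bond, C2-C4 reaches half of its change at 57% of the stretch of the path in which the bonds change, and O3-C6 reaches half of its change at 58% of that stretch. Along the path the bonds change in one stage.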